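These notes start with what the forecaster had in hand: the structures, the bonds that change, the level and the medium, and not one number of the calculation. It had no length, no energy and no charge to lean on. The reaction as drawn: `FC(F)[CH2:7][OH:8].C[C:5](c1c(F)c(F)c(F)c(F)c1F)=[O:9]>>FC(F)[CH:7]=[O:8].C[C@H:5](c1c(F)c(F)c(F)c(F)c1F)[OH:9]`. As drawn, from left to right, this step is an uncatalysed transfer of two hydrogens from an alcohol to a carbonyl group. Partner A is `[OH:8][CH2:7]C(F)F`, which bears H7, H8, C7 and O8, and partner B is `C[C:5](=[O:9])c1c(F)c(F)c(F)c(F)c1F`, which bears C5 and O9. Reading the drawing: C7 bears the difluoromethyl group, O8 and H7, and O8 bears H8. C5 bears a methyl group, a pentafluorophenyl ring and O9. H7-C7 and O8-H8 break, H7-C5 and H8-O9 form. C7-O8 rises to a double bond and C5-O9 drops to a single bond.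

Now its reasoning, from the drawing alone. The forecaster expected H7 to travel to C5 as a hydride-like particle and H8 to travel to O9 as a proton. It reasoned that with no metal to hold the cycle together both bonds to hydrogen would have to break at once. The forecaster guessed its barrier from that cost. The forecaster judged the hydride the more demanding transfer and expected H7 to sit roughly between the two carbons. The forecaster reasoned that a lighter proton on a shorter hop between the oxygens would leave O8-H8 stretched less than H7-C7, though the appeal to mass is mistaken: a proton and a hydride weigh essentially the same. The forecaster thought the difluoromethyl group on C7 would make H7 reluctant to leave. The pentafluorophenyl ring should make C5 willing to take it. The forecaster concluded that these two effects would balance and that the transition state would sit centrally.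

Now the calculation, geometry before energy. The saddle point has a single imaginary frequency of 1299i cm-1. In that mode, H7-C5 makes up 31% of the stretching of the four forming and breaking bonds in the imaginary mode, and H7-C7 makes up 26% of the stretching of the four forming and breaking bonds in the imaginary mode. Over on the oxygens, O8-H8 makes up 24% of the stretching of the four forming and breaking bonds in the imaginary mode, and H8-O9 makes up 18% of the stretching of the four forming and breaking bonds in the imaginary mode.

How stretched is the bond that carries H7? Partner A starts with an H7-C7 distance of 1.11 Å at the reactant end of the path, and the saddle point has an H7-C7 distance of 1.33 Å at the transition state. The forecast of 1.40 Å for H7-C7 was 0.07 Å too long, which counts as a hit.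

And the bond from O8 to its hydrogen? Partner A starts with an O8-H8 distance of 0.97 Å at the reactant end of the path, and the saddle point has an O8-H8 distance of 1.29 Å at the transition state. For this second breaking bond, the forecast of 1.15 Å for O8-H8 was 0.14 Å too short. The guess that O8-H8 would be stretched less than H7-C7 did not hold: O8-H8 has lengthened more.

What about the bonds being made? The same structure has an H7-C5 distance of 1.37 Å and an H8-O9 distance of 1.11 Å. The finished alcohol has an H7-C5 distance of 1.10 Å at the product end of the path and an H8-O9 distance of 0.97 Å.

Now the energy, which needs its convention stated. What follows is electronic energy at ωB97M-V/def2-TZVP on geometries from B3LYP-D3(BJ)/def2-SVP in the gas phase, with each barrier counted from the separated molecules, wherever nothing else is named. The step as a whole comes with a reaction energy of 7.7 kcal/mol between the separate, relaxed molecules of the two sides, in electronic energy at ωB97M-V/def2-TZVP//B3LYP-D3(BJ)/def2-SVP in the gas phase. How high is the climb to the saddle point? Level after level on the same structures (the saddle point and the minima on both sides, from B3LYP-D3(BJ)/def2-SVP), the barrier in electronic energy above the separated molecules in the gas phase reads 23.9 kcal/mol at B3LYP-D3(BJ)/def2-SVP, 33.6 kcal/mol at M06-2X/def2-TZVP, 33.2 kcal/mol at ωB97X-D/6-311+G(d,p), 27.8 kcal/mol at ωB97X-D/def2-SVP and 33.9 kcal/mol at ωB97M-V/def2-TZVP. The blind forecast of 40.0 kcal/mol for the barrier in electronic energy above the separated molecules at ωB97M-V/def2-TZVP//B3LYP-D3(BJ)/def2-SVP in the gas phase was 6.1 kcal/mol too high.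

That leaves the look of the saddle point, and for this I need charges and bond orders. By bond order is meant the Wiberg bond order in the IAO basis, by charge the IAO charge, at B3LYP-D3(BJ)/def2-SVP. Across the two molecules, partner A has given up 0.16 e of charge at the transition state, and partner B has taken up 0.16 e of charge at the transition state. On the carbon that loses H7, the reactant end has C7 with a charge of -0.05 e at the reactant end of the path, and the saddle point has C7 with a charge of 0.10 e at the transition state. On the carbon that receives it, the reactant end has C5 with a charge of 0.40 e at the reactant end of the path, and the saddle point has C5 with a charge of 0.28 e at the transition state.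

Bond orders next, for the two bonds being broken and then the two being made. The bond order of H7-C7 at the transition state, 0.47, is larger than that of O8-H8, 0.34. The bond order of H7-C5 at the transition state, 0.44, is smaller than that of H8-O9, 0.53. The carbon-oxygen bonds of the two partners show C7-O8 with a bond order of 1.37 at the transition state and C5-O9 with a bond order of 1.26.

How far along is each bond at the saddle point? For the pair around H7, H7-C7 has covered 50% of the way to its product bond order, and H7-C5 has covered 47% of the way to its product bond order. H7-C7 and H7-C5 are about equally far along at the transition state. For the pair around H8, O8-H8 has covered 61% of the way to its product bond order at the transition state, and H8-O9 has covered 62% of the way to its product bond order. H8-O9 and O8-H8 are about equally far along at the transition state. Over the whole path, along the path the bonds change in one stage, and along the path H8-O9 and H7-C5 change together. On average the four forming and breaking bonds stand at 55% of their change in bond order at the transition state. The blind forecast that the transition state would be central holds: the transition state is central.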